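In `C[N-:8][N+:4]#[C:7]c1ccccc1.COC(=O)[C:5]#[N:6]>>COC(=O)[c:5]1[n:8](C)[n:4][c:7](-c2ccccc2)[n:6]1`, C7-N6 and N8-C5 are the bonds that have to be made. No bond is marked as breaking outright. As drawn, from left to right, this step is a 1,3-dipolar cycloaddition of a nitrile imine to a cyano group. Partner A is `C[N-:8][N+:4]#[C:7]c1ccccc1`, which bears N4, C7 and N8, and partner B is `COC(=O)[C:5]#[N:6]`, which bears C5 and N6.

Before any number, the drawing already says a good deal. Partner A is drawn with a formal negative charge on N8 and a formal positive charge on N4, and N4 stands between C7 and N8 with no substituent of its own. The phenyl ring sits on C7 and the methyl group on N8. In partner B the ester group sits on C5, and N6 is the terminal nitrogen of the cyano group. C7-N4 and N6-C5 are both drawn as triple bonds. The product carries a five-membered ring of two carbons and three nitrogens.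

Several questions stay open at this point. Does one new bond run ahead of the other, or do they form in concert? Where on the path does the saddle point lie? Which partner gives electrons to which? How high is the climb, and where does the step end?

The geometry comes first. The optimised saddle point has C7-N6 at 2.18 Å and N8-C5 at 2.24 Å at the transition state. It also has a single imaginary frequency of 297i cm-1, and of the stretching of the two forming bonds in the imaginary mode, C7-N6 makes up 47%, while of the stretching of the two forming bonds in the imaginary mode, N8-C5 makes up 53%.

Distances alone leave the progress of each bond open, and bond orders put the same question in another form. Here, the charges are IAO charges and the bond orders are of Wiberg's kind, in the IAO basis, at B3LYP-D3(BJ)/def2-SVP. The calculation finds a C7-N6 bond order of 0.25 at the transition state and an N8-C5 bond order of 0.23. For the two bonds drawn as triple, the structure has a C7-N4 bond order of 2.08 and an N6-C5 bond order of 2.59. C7-N6 and N8-C5 are about equally far along at the transition state, and along the path C7-N6 and N8-C5 change together. Along the path the bonds change in one stage.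

Where, then, does this structure stand between the two ends? This is an early transition state, and on average the two forming bonds stand at 18% of their change in bond order at the transition state.

The direction of electron flow is the next matter. Partner A has given up 0.16 e of charge at the transition state, and partner B has taken up 0.16 e of charge at the transition state. Among the frontier orbitals, the gap from the HOMO of partner A to the LUMO of partner B at B3LYP-D3(BJ)/def2-SVP, 3.7 eV, is smaller than the gap from the HOMO of partner B to the LUMO of partner A at B3LYP-D3(BJ)/def2-SVP, 7.4 eV.

That leaves the energy of the step. What follows is electronic energy at M06-2X/def2-TZVP on geometries from B3LYP-D3(BJ)/def2-SVP in the gas phase, with each barrier counted from the complex of the two partners, wherever nothing else is named. The climb to the saddle point comes out as a barrier of 10.4 kcal/mol at M06-2X/def2-TZVP//B3LYP-D3(BJ)/def2-SVP in the gas phase, in electronic energy, above the complex of the two partners. The computed step closes with a reaction energy of -85.9 kcal/mol at M06-2X/def2-TZVP//B3LYP-D3(BJ)/def2-SVP in the gas phase, in electronic energy, between the minima at the two ends of the path.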